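How high is the barrier for losing fluorine from this silane, and how far does that number differ from one level of theory to another?

Let us start with the drawing and what sits on each reacting atom: `C[SiH2:3][CH2:2][C@H:4](CC#N)[F:9]>>C[SiH2:3][F:9].N#CC[CH:4]=[CH2:2]`. Si3 carries a methyl group and two hydrogens, and it is joined to C2, a methylene group. C2 in turn is joined to C4. C4 carries F9, one hydrogen and a methylene group that bears the cyano group. Fluorine and silicon therefore sit on neighbouring carbons, with C2 and C4 as the link between them.

Now compare the two sides of the arrow. Si3-F9 forms, Si3-C2 breaks and C4-F9 breaks. C2-C4 rises to a double bond. One molecule on the right holds silicon with its methyl group and F9, and the other holds the new double bond and the cyano group.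

The step drawn here, read from left to right, is a four-centre beta-elimination of a 2-substituted ethylsilane.

The saddle point of this step and the minima on both sides were optimised at B3LYP-D3(BJ)/def2-SVP, and each of the other levels is a single point on those geometries. Two questions are open. What does going to each of the other levels do to the barrier? And what reaction energy does each level give for the same structures?

Throughout, energies are given in electronic energy at B3LYP-D3(BJ)/def2-SVP in the gas phase and a barrier is counted from the reactant at its lowest located minimum, unless something else is named.

Take the shifts one level at a time, beginning with a change of both functional and basis set: in electronic energy in the gas phase, the change from B3LYP-D3(BJ)/def2-SVP to M06-2X/6-31G(d)//B3LYP-D3(BJ)/def2-SVP raises the barrier, counted from the reactant at its lowest located minimum, by 2.4 kcal/mol. Keeping the basis set of the geometry's own level and changing the functional, in electronic energy in the gas phase, the change from B3LYP-D3(BJ)/def2-SVP to PBE0-D3(BJ)/def2-SVP//B3LYP-D3(BJ)/def2-SVP raises the barrier, counted from the reactant at its lowest located minimum, by 1.9 kcal/mol. With that basis set still in place and another functional in turn, in electronic energy in the gas phase, the change from B3LYP-D3(BJ)/def2-SVP to ωB97X-D/def2-SVP//B3LYP-D3(BJ)/def2-SVP raises the barrier, counted from the reactant at its lowest located minimum, by 3.6 kcal/mol.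

What, then, are the barriers themselves, in that same order of levels and with the one further basis set at the end? With the saddle point and the minima on both sides kept as optimised at B3LYP-D3(BJ)/def2-SVP, the barrier in electronic energy above the reactant at its lowest located minimum in the gas phase comes to 38.9 kcal/mol at B3LYP-D3(BJ)/def2-SVP, 41.3 kcal/mol at M06-2X/6-31G(d), 40.8 kcal/mol at PBE0-D3(BJ)/def2-SVP, 42.5 kcal/mol at ωB97X-D/def2-SVP and 40.0 kcal/mol at ωB97X-D/def2-TZVP.

Now the two ends of the path: how far apart do the reactant and the separated products lie? The geometry's own level gives a -7.9 kcal/mol reaction energy between the separate, relaxed molecules of the two sides, in electronic energy at B3LYP-D3(BJ)/def2-SVP in the gas phase. Among the single points stand a -8.3 kcal/mol reaction energy between the separate, relaxed molecules of the two sides, in electronic energy at M06-2X/6-31G(d)//B3LYP-D3(BJ)/def2-SVP in the gas phase and a -2.8 kcal/mol reaction energy between the separate, relaxed molecules of the two sides, in electronic energy at PBE0-D3(BJ)/def2-SVP//B3LYP-D3(BJ)/def2-SVP in the gas phase. The two remaining levels give a -5.2 kcal/mol reaction energy between the separate, relaxed molecules of the two sides, in electronic energy at ωB97X-D/def2-SVP//B3LYP-D3(BJ)/def2-SVP in the gas phase and a -13.3 kcal/mol reaction energy between the separate, relaxed molecules of the two sides, in electronic energy at ωB97X-D/def2-TZVP//B3LYP-D3(BJ)/def2-SVP in the gas phase.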